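Student: Which bonds change in `CC(C)(C)[C:3]([N:1](C)[SiH3:7])=[O:2]>>CC(C)(C)/[C:3](=[N:1]\C)[O:2][SiH3:7]`?

Tutor: Look first at the groups around the reacting atoms. On the left, N1 carries a methyl group and the silyl group with Si7, and it is bonded to C3. C3 carries a tert-butyl group and a double bond to O2, and the molecule is an amide with silicon on its nitrogen. As drawn, from left to right, this step is a 1,3-shift of a silyl group from nitrogen to oxygen. The product on the right is a silyl imidate: O2 stands bonded to both C3 and Si7, and N1 has only C3 and its methyl group as partners. On the product side Si7-O2 is a new bond, and Si7-N1 is gone. N1-C3 rises to a double bond, and C3-O2 drops to a single bond.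

One set of geometries, optimised at B3LYP-D3(BJ)/def2-SVP, serves both levels; all energies are electronic energies in the gas phase; reaction energies are differences between the reactant and the product, each at its lowest located minimum. This step's reaction energy reads 3.0 kcal/mol at M06-2X/def2-TZVP and 4.1 kcal/mol at ωB97M-V/def2-TZVP; the shift is +1.1 kcal/mol. In this class, with 198 steps counted, the same change of level shifts the reaction energy by +0.9 kcal/mol in the median, by +0.5 kcal/mol to +1.4 kcal/mol in eight of ten; this step is among those counted and lies inside that span. As to a further step of the class, its reaction energy at M06-2X/def2-TZVP plus 0.9 kcal/mol stands for the one at ωB97M-V/def2-TZVP, with a margin of 0.5 kcal/mol, as far as that span reaches from the median; such a margin covers the move from one level to the other and says nothing of the error left at the second. For this step the rule yields 3.0 kcal/mol plus 0.9 kcal/mol, that is 3.9 kcal/mol; the calculation at ωB97M-V/def2-TZVP has 4.1 kcal/mol; the difference, 0.2 kcal/mol, is inside the margin.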